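`C[B-:2](C)([CH2:5][CH:1]=[CH2:9])[NH+:7]=[CH2:3]`

Read as drawn, the reactant has a boron atom, B2, that bears two methyl groups, an allyl group bonded through its methylene carbon C5, and the imine nitrogen N7, and N7 bears one hydrogen and a double bond to the methylene carbon C3: `C[B-:2](C)([CH2:5][CH:1]=[CH2:9])[NH+:7]=[CH2:3]>>C[B:2](C)[NH:7][CH2:3][CH2:9][CH:1]=[CH2:5]`. The step drawn here, read from left to right, is a transfer of the allyl group from boron to the imine carbon within the adduct of an allylborane with an imine, over a ring of six, giving an aminoborane. In the reactant, B2 carries the formal negative charge and N7 the formal positive charge, and the allyl chain runs from C5 through C1 to the terminal methylene carbon C9, with a double bond between C1 and C9. The product, `[CH2:5]=[CH:1][CH2:9][CH2:3][NH:7][B:2](C)C`, carries no formal charges; in it N7 links B2 to C3, and C3 is bonded to C9 of a butenyl chain. The new bond C9-C3 forms and C5-B2 breaks. N7-C3 drops to a single bond, C9-C1 drops to a single bond, and C1-C5 rises to a double bond. Nothing was optimised in a solvent model: the gas-phase geometries are kept, and the energy in such a model is computed on them as they are; barriers are heights above the reactant at its lowest located minimum; one level serves throughout, B3LYP-D3(BJ)/def2-SVP, and the energies are electronic. In the gas phase this step's barrier is 2.0 kcal/mol; in a conductor-like polarizable continuum model of toluene it is 2.9 kcal/mol; the shift with the change of medium is +0.9 kcal/mol. Across the 81 steps counted in this class, the median shift of the barrier is +1.2 kcal/mol; eight of ten lie between +0.5 kcal/mol and +1.8 kcal/mol; this step is one of the counted; it lies within that span. Turning to a further step of this class, the class's rule gives that step's barrier in the conductor-like model of toluene as the one in the gas phase plus 1.2 kcal/mol; the margin on that is 0.7 kcal/mol, the farthest that the span runs from its median; the margin is as wide as the shift scatters in the class and says nothing of a model's accuracy; at 0.7 kcal/mol the margin is over half of the median's 1.2 kcal/mol: the rule says which way the barrier shifts rather than how far. With this step's own numbers the rule reads 2.0 kcal/mol plus 1.2 kcal/mol, or 3.2 kcal/mol, and the calculation in the conductor-like model of toluene has 2.9 kcal/mol; the gap, 0.3 kcal/mol, lies inside the margin; had nothing been added, 0.9 kcal/mol would lie between the two.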